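`C[C:5](=O)[O:6][N-:2][C:4](=[O:7])[c:1]1ccccc1Cl`

C1-N2 has to form, and C1-C4 and N2-O6 have to break, in the step drawn as `C[C:5](=O)[O:6][N-:2][C:4](=[O:7])[c:1]1ccccc1Cl>>C[C:5](=O)[O-:6].Clc1cccc[c:1]1[N:2]=[C:4]=[O:7]`. The step drawn here, read from left to right, is a Lossen rearrangement of an O-acyl hydroxamate anion to an isocyanate and a carboxylate ion.

Start with the reactant, `C[C:5](=O)[O:6][N-:2][C:4](=[O:7])[c:1]1ccccc1Cl`. N2 carries the negative charge and has two neighbours. One is C4, the carbonyl carbon that holds O7 and is joined to the ring at C1. The other is O6, which links N2 to the acyl carbon C5, the one with the methyl group and a second oxygen. The ring carbon next to C1 carries the chlorine.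

Now the right-hand side. `C[C:5](=O)[O-:6]` is the carboxylate ion, with the negative charge on O6 and N2 gone from it. `[O:7]=[C:4]=[N:2][c:1]1ccccc1Cl` holds the same ring, and here N2 stands on C1, with C4 between N2 and O7. So the ring has moved from C4 to N2, and C4-N2 rises to a double bond. O7 stays on C4 on both sides of the arrow, and O6 stays on C5. The methyl group on C5 takes no part in the bonds that change as drawn. Nothing else on the ring changes as drawn; the chlorine stays on its carbon.

What a chemist planning this step wants to know is how high the climb is and in what sequence these bonds go. For all that follows, the level is B3LYP-D3(BJ)/ma-def2-SVP (with p functions on hydrogen) in a conductor-like polarizable continuum model of water and the energies are given in electronic energy, unless something else is named; a barrier is counted from the minimum at the reactant end of the path; the geometries were optimised in that medium too. The bond orders are of Wiberg's kind, in the IAO basis and the charges are IAO charges.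

Look at C1-N2, C1-C4 and N2-O6 in the calculation: at 3% of the stretch of the path in which the bonds change the electronic energy at B3LYP-D3(BJ)/ma-def2-SVP (with p functions on hydrogen) in a conductor-like polarizable continuum model of water is 9.5 kcal/mol above the minimum at the reactant end of the path, with C1-N2 at 2.27 Å (bond order 0.04), C1-C4 at 1.54 Å (0.89), N2-O6 at 1.64 Å (0.79).

Where does the transition state lie? The transition state lies at 37% of the stretch of the path in which the bonds change. Judged by how far the bond changes have come at the transition state, 45% on average (under 40% early, over 60% late), the transition state is central; the per cent of the stretch says where it lies on the way, which is another measure.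

How high is the climb to it? The calculation gives a 26.2 kcal/mol barrier in electronic energy above the minimum at the reactant end of the path at B3LYP-D3(BJ)/ma-def2-SVP (with p functions on hydrogen) in a conductor-like polarizable continuum model of water. Beside that barrier stands a 29.9 kcal/mol barrier in electronic energy above the minimum at the reactant end of the path at ωB97M-V/def2-TZVP//B3LYP-D3(BJ)/ma-def2-SVP (with p functions on hydrogen) in a conductor-like polarizable continuum model of water.

N2 is the atom to watch: C1 has to arrive on it and O6 has to leave it. Does N2-O6 change together with C1-N2 and C1-C4, or one after the other? Along the path N2-O6 changes before C1-N2, and along the path N2-O6 changes before C1-C4. The path has a single stage.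

C4 is the atom that parts from C1 and stays on N2. Now look again at C1-N2, C1-C4 and N2-O6: at 99% of the stretch of the path in which the bonds change the electronic energy at B3LYP-D3(BJ)/ma-def2-SVP (with p functions on hydrogen) in a conductor-like polarizable continuum model of water is 15.8 kcal/mol below the minimum at the reactant end of the path, with C1-N2 at 1.42 Å (bond order 0.97), C1-C4 at 2.14 Å (0.05), N2-O6 at 2.67 Å (0.01).

The point at 99% of that stretch is not the path's end: its energy stands 20.7 kcal/mol above the minimum at the product end of the path. The step has a reaction energy in electronic energy between the minima at the two ends of the path at B3LYP-D3(BJ)/ma-def2-SVP (with p functions on hydrogen) in a conductor-like polarizable continuum model of water that comes to -36.5 kcal/mol.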